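Which groups sit on or next to the reacting atoms? The step as drawn is `CC[C:3]1=[C:6](C)[O:5][C:8](=[O:10])[C:1]1=[O:7]>>CC[C:3]([C:6](C)=[O:5])=[C:1]=[O:7].[C-:8]#[O+:10]`.

As drawn, from left to right, this step is a loss of carbon monoxide from a furan-2,3-dione to an alpha-oxoketene.

What does the reactant hold? Its five-membered ring consists of C1, C3, C6, O5 and C8, with O5 as the one ring oxygen. C3 bears an ethyl group and C6 a methyl group, and a double bond joins C3 to C6. C1 and C8 are bonded to each other, and each carries a carbonyl oxygen: O7 on C1, O10 on C8.

Which bonds break? O5-C8 and C8-C1 break, and these are the two ring bonds of C8. C8 leaves with O10 as `[C-:8]#[O+:10]`, where a triple bond joins them, with a negative formal charge on C8 and a positive one on O10.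

What does the open chain look like? O5-C6 rises to a double bond, and C6 with its methyl group becomes a ketone carbonyl carbon. C3-C6 drops to a single bond. C1-C3 rises to a double bond, and C3, C1 and O7 form the ketene unit of `CCC(=C=O)C(C)=O`.

One level serves throughout, B3LYP-D3(BJ)/def2-SVP, and the energies are electronic; a barrier is counted from the reactant at its lowest located minimum; every structure stays as optimised in the gas phase; a solvent model changes the energy alone.

The barrier of this step is 35.4 kcal/mol in a conductor-like polarizable continuum model of acetonitrile, 36.6 kcal/mol in the SMD (solvation model based on density) continuum model of acetonitrile: a change of +1.2 kcal/mol.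

Across the 368 steps counted in this class, the shift of the barrier has +1.2 kcal/mol as its median and +0.9 kcal/mol to +1.5 kcal/mol as the span of eight in ten; this step, itself counted, lies within that span.

For a further step that belongs to this class, the barrier in the SMD model of acetonitrile is estimated as the one in the conductor-like model of acetonitrile plus 1.2 kcal/mol; that estimate has a margin of 0.3 kcal/mol, the span's greatest distance from the median; the margin is as wide as the shift scatters in the class and says nothing of a model's accuracy.

For the step at hand, 35.4 kcal/mol plus 1.2 kcal/mol gives 36.6 kcal/mol, the very value computed in the SMD model of acetonitrile, to the tenth; with nothing added the gap would be 1.2 kcal/mol.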